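`c1ccc([C:8]#[N+:4][S-:5])cc1.FC(F)(F)C[C:7]#[CH:1]>>FC(F)(F)C[c:7]1[c:8](-c2ccccc2)[n:4][s:5][cH:1]1`

`c1ccc([C:8]#[N+:4][S-:5])cc1.c1cncc(C[C:7]#[CH:1])c1>>c1ccc(-[c:8]2[n:4][s:5][cH:1][c:7]2Cc2cccnc2)cc1`

The pair shown is made of two reactions of a single class: each time, from left to right as drawn, a 1,3-dipolar cycloaddition of a nitrile sulfide to an alkyne.

The trifluoromethyl member and the 3-pyridyl member share one left-hand partner, the nitrile sulfide: a benzene ring carried on C8, a triple bond from C8 to N4, and S5 on N4, with the positive formal charge drawn on N4 and the negative one on S5. Beside it, each member has a terminal alkyne, with a triple bond between C7 and C1, a hydrogen on C1 and a methylene carbon on C7. On the right-hand side, each member has one molecule, built around a five-membered ring of three carbons, one nitrogen and one sulfur. The ring runs C8, N4, S5, C1, C7 and back to C8. Two bonds on that side have no counterpart on the left: C8-C7 forms, and S5-C1 forms. What is gone is the triple character of C8-N4 and of C7-C1: each pair of atoms stays joined, now inside the ring. The formal charges on N4 and S5 are gone as well. The one group that differs sits on the methylene carbon: a trifluoromethyl group in the trifluoromethyl member, a 3-pyridyl group in the 3-pyridyl member. On the left-hand side, that group has the methylene carbon between it and C7, so it stands neither on an atom whose bonds change nor next to one. On the right-hand side, C7 is a ring atom between C8 and C1, and the methylene carbon again separates the group from it.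

A difference of 1.0 kcal/mol or less is too close to call; above that, the lower reaction energy is the more negative or less positive one; one definition serves both members: right-hand side less left-hand side, taken between the separate, relaxed molecules of the two sides; the structures of reactants and products were optimised once, at B3LYP-D3(BJ)/def2-SVP, and their harmonic frequencies come from that level too; what is compared throughout is the reaction energy at B3LYP-D3(BJ)/def2-SVP in the gas phase; the zero-point-corrected energy of a molecule is its electronic energy together with what its harmonic vibrations hold at absolute zero.

In electronic energy the trifluoromethyl member shows a reaction energy of -80.6 kcal/mol, the 3-pyridyl member one of -79.1 kcal/mol, so that the trifluoromethyl member lies 1.5 kcal/mol lower.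

In the zero-point-corrected energy the reaction energy of the trifluoromethyl member is -76.3 kcal/mol and that of the 3-pyridyl member -74.9 kcal/mol: a difference of 1.4 kcal/mol, and the trifluoromethyl member lies lower.

The 3-pyridyl member's reaction energy less the trifluoromethyl member's equals the energy of an exchange on paper, in which the 3-pyridyl member's reaction runs forwards and the trifluoromethyl member's backwards.

The shifts from electronic energy to the zero-point-corrected energy are +4.3 kcal/mol (the trifluoromethyl member) and +4.2 kcal/mol (the 3-pyridyl member); the difference between the two changes by 0.1 kcal/mol, from +1.5 kcal/mol to +1.4 kcal/mol.

The count for this class covers 434 pairs built from 325 reactions: by size, reaction energies shift by 4.1 kcal/mol in the median and differences change by 0.1 kcal/mol; eight in ten differences change by no more than 0.3 kcal/mol; a lower member is named in electronic energy in 229 pairs; in the zero-point-corrected energy that member stays lower in 218, gives way in none, and the call is too close in 11; the pairs counted for the class include this pair.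

If a pair is a new one of this class, take the difference in the zero-point-corrected energy to be its value in electronic energy: within 0.3 kcal/mol of that value eight times out of ten; in 218 of the 229 ranked pairs the lower member stays the same; single reaction energies are shifted at least twice as much, 4.1 kcal/mol against 0.1 kcal/mol in the median; the accuracy of the harmonic treatment is not what these counts test.

The rule, applied to this pair, misses by 0.1 kcal/mol, within the 0.3 kcal/mol allowed; the trifluoromethyl member stays the lower member, in electronic energy and in the zero-point-corrected energy.

How often such an estimate holds was counted on some computed cases of the class; for further cases it may hold less often.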